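What is the barrier of the step below, and how many numbers can that one word stand for?

The ring of atoms in which the bonds change can be read off the reaction as drawn: `C[B:2](C)[O:1][CH:7]=[CH2:3].CC(C)(F)[CH:5]=[O:8]>>CC(C)(F)[C@H:5]([CH2:3][CH:7]=[O:1])[O:8][B:2](C)C`. It runs from B2 to O1, on to C7 and C3, across to C5, then to O8 and back to B2, six atoms in all, and at the saddle point they lie roughly as in the chair form of cyclohexane, not as in its boat form. Boron carries two methyl groups on both sides of the arrow. C5 is the aldehyde carbon, and it bears a carbon with one fluorine and two methyl groups. Two bonds form, C3-C5 and B2-O8, and O1-B2 breaks. C7-O1 gains double-bond character, C3-C7 drops to a single bond and O8-C5 drops to a single bond. As drawn, from left to right, this step is an aldol addition of a boron enolate to an aldehyde over a ring of six in which boron passes from the enolate's oxygen to the aldehyde's.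

Three things stay open. How high does the saddle point stand above the separated molecules? How does that height change from one kind of energy to the next? Where does the step end?

The level is ωB97M-V/def2-TZVP//B3LYP-D3(BJ)/def2-SVP in the gas phase, the energies are given in electronic energy and a barrier is counted from the separated molecules, unless something else is named. On that footing the calculation gives a barrier of 2.7 kcal/mol at ωB97M-V/def2-TZVP//B3LYP-D3(BJ)/def2-SVP in the gas phase, in electronic energy, above the separated molecules. The next kind of energy brings a barrier of 5.4 kcal/mol at ωB97M-V/def2-TZVP//B3LYP-D3(BJ)/def2-SVP in the gas phase, in electronic energy with zero-point energy, above the separated molecules. After that stands a barrier of 4.1 kcal/mol at ωB97M-V/def2-TZVP//B3LYP-D3(BJ)/def2-SVP in the gas phase, in enthalpy, above the separated molecules. Then comes a barrier of 20.6 kcal/mol at ωB97M-V/def2-TZVP//B3LYP-D3(BJ)/def2-SVP in the gas phase, in free energy (harmonic, 1 atm), above the separated molecules.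

The treatment of low modes after Grimme places each vibration's entropy between that of a harmonic oscillator and that of a free rotor, closer to the rotor the softer the vibration, while zero-point energy and enthalpy stay harmonic. That treatment brings a barrier of 20.4 kcal/mol at ωB97M-V/def2-TZVP//B3LYP-D3(BJ)/def2-SVP in the gas phase, in free energy (low modes after Grimme, 1 atm), above the separated molecules.

The standard state is the last setting to vary. The harmonic treatment then has a barrier of 18.7 kcal/mol at ωB97M-V/def2-TZVP//B3LYP-D3(BJ)/def2-SVP in the gas phase, in free energy (harmonic, 1 M), above the separated molecules. The treatment after Grimme has a barrier of 18.5 kcal/mol at ωB97M-V/def2-TZVP//B3LYP-D3(BJ)/def2-SVP in the gas phase, in free energy (low modes after Grimme, 1 M), above the separated molecules.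

Where the step leads is the last question. The step has a reaction energy of -24.6 kcal/mol at ωB97M-V/def2-TZVP//B3LYP-D3(BJ)/def2-SVP in the gas phase, in electronic energy, between the minima at the two ends of the path. It shows a reaction energy of -24.2 kcal/mol at B3LYP-D3(BJ)/def2-SVP in the gas phase, in electronic energy, between the minima at the two ends of the path.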